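`[Rh+2:3]<-1<-2<-3<-4(<-[n:5]5c(-c6nccc[cH:1]6)nc(C(F)(F)F)cc5[NH:7]c5cc(Cl)cc(Cl)c5)([O:4]C(C)=[O:6])<-[cH]5[cH]1[cH-]4[cH]2[cH]53`

A note on this catalytic step, starting with what stays put on both sides: N5 of the pyrimidine holds Rh3 throughout, the pyridine ring stays joined at the pyrimidine carbon between its ring nitrogens, the trifluoromethyl group keeps its ring carbon, and the dichloroanilino arm stays on the carbon beside N5. The step itself: `[Rh+2:3]<-1<-2<-3<-4(<-[n:5]5c(-c6nccc[cH:1]6)nc(C(F)(F)F)cc5[NH:7]c5cc(Cl)cc(Cl)c5)([O:4]C(C)=[O:6])<-[cH]5[cH]1[cH-]4[cH]2[cH]53>>[Rh+2:3]<-1<-2<-3<-4<-5([c:1]6cccnc6-c6[n:5]1c(cc(n6)C(F)(F)F)[NH:7]c1cc(Cl)cc(c1)Cl)(<-[O:4]=C([OH:6])C)<-[cH-]1[cH]5[cH]4[cH]3[cH]12`. The step is a carbon-hydrogen cleavage at rhodium in which a bound carboxylate takes the hydrogen. By the drawing, Rh3-C1 and H1-O6 form, and C1-H1 breaks. The ligands on Rh3 at the start include cyclopentadienyl and acetate. OrbMol v2 (a neural network potential) supplied energies and geometries. At the start C1 touches Rh3, though the drawing shows no bond. The system is a cation with one charge, treated without a counterion. Opening the carboxylate chelate comes before this step and is not in the barrier. After the step the acetate has become acetic acid, still on Rh3 through O4, and a metallacycle runs from Rh3 through C1, the ring carbons between them and N5.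

The forecaster, given the drawing, the type of step and a note on the start and no number, took the metal for a cationic rhodium centre whose unsubstituted ring donated less than a fully methylated one, which left rhodium electrophilic enough to take up the developing aryl carbon well. It reasoned that N5 already held the metal and the pyridine ring leaned C1-H1 toward Rh3, with O6 free to act as an internal base, so the start seemed preorganised and little reorganisation remained beyond turning the acetate and bringing the rings toward one plane. It judged the pyridine ring electron-poor, its nitrogen making C1-H1 more acidic, and from that it pictured a proton-transfer-like saddle point with C1-H1 well stretched and C1 already nearly bonded to Rh3. It thought the trifluoromethyl group weakened the pyrimidine donor a little and sharpened the metal further, while the dichloroanilino group added some crowding on the far side of N5 and took little part in the bond changes. It expected a modest barrier, the pre-contact having already been paid for. It weighed a strong rhodium-aryl bond and a neutral acetic acid held through its carbonyl oxygen against the lost acetate and carbon-hydrogen bond, and with charge separation gone on the acetate side it called the step almost thermoneutral, slightly downhill.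

Here is what the calculation found, atom by atom. Before the step Rh3-C1 is 2.47 Å, at the transition state 2.19 Å, after the step 2.03 Å. For Rh3-C1 at the transition state the forecast was 2.21 Å, 0.02 Å too long. Then the hydrogen in transit. Before the step C1-H1 is 1.08 Å, at the transition state 1.29 Å. For C1-H1 at the saddle the guess came to 1.36 Å, 0.07 Å too long. H1-O6 runs from 1.37 Å in the transition structure to 0.98 Å after the step. The angle C1-H1-O6 measures 167° at the saddle. The frame around the metal comes next. Rh3-O4 runs from 2.04 Å through 2.08 Å at the saddle to 2.15 Å. At the saddle point the angle O4-Rh3-C1 comes to 102°. At the transition state the angle N5-Rh3-C1 is 77°, after the step 79°. The anilino arm carries H7 on its nitrogen, beside N5. H7···O4 moves from 2.0 Å through 2.0 Å in the transition state to 2.5 Å.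

Now the energies. OrbMol v2 approximates ωB97M-V/def2-TZVPD, and a small network trained at that level on similar steps corrected the electronic energies. The electronic energies include no zero-point energy, while a hydrogen moves in this step. Counting starts at the starting minimum, with gas-phase electronic energy. This step has a barrier that comes to 9.3 kcal/mol. The barrier rests on one initial conformer. The guess for the barrier, 12.0 kcal/mol, turned out 2.7 kcal/mol too high. Counted from the start, the final form is 9.0 kcal/mol lower. That leaves 18.3 kcal/mol for the reverse step. On the end minus the start the forecaster named -3.0 kcal/mol, which is 6.0 kcal/mol too high.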